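A: The forecaster could see the structures, the bonds that change, the level and the medium; it could see no number from the calculation.

B: Then put the structures down.

A: The substrate is `c1c(Nc2nc(nc(n2)Cl)N)ccc(c1)N1CCOCC1=O` and the 4-fluorophenoxide is `[O-]c1ccc(cc1)F`. With labels on the reacting atoms, the reaction is `c1(N)n[c:1](nc(Nc2ccc(N3C(=O)COCC3)cc2)n1)[Cl:2].c1[c:8]([O-:5])ccc(c1)F>>O=C1N(CCOC1)c1ccc(cc1)Nc1nc(N)n[c:1]([O:5][c:8]2ccc(cc2)F)n1.[Cl-:2]`

B: What is attached to what?

A: C1 carries Cl2 in the substrate. O5 is the negatively charged oxygen on C8 of the fluorinated ring. C1-O5 forms and C1-Cl2 breaks, which leaves chloride.

B: What kind of step is that?

A: The drawing shows an attack of an anionic nucleophile on an aromatic carbon that bears a halogen.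

B: Then what would somebody make of it from the drawing alone?

A: The forecaster reasoned that the three ring nitrogens would make C1 electrophilic. It argued that the amino and anilino groups would donate electron density and reduce that activation. It thought that attack would cost the phenoxide much of its delocalisation.

B: Anything specific to the gas phase?

A: The forecaster expected the anion to bind tightly to the acidic anilino or amino hydrogens in the gas phase. It reasoned that partly giving up this binding would add to the barrier. Chloride should be a good leaving group and a bare anion should be reactive, and the forecaster weighed both against those costs.

B: And the two bonds at the saddle point?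

A: The forecaster expected the carbon-oxygen bond to be well formed but clearly longer than in the product. It expected the carbon-chlorine bond to be stretched because charge would build up in the ring and begin to flow onto chlorine as the oxygen arrived.

B: Now the calculation.

A: Counting starts at the partners' complex, in gas-phase electronic energy. A neural network potential named OrbMol v2 produced both energies and geometries.

B: How high does the barrier lie?

A: The step has a barrier of 5.6 kcal/mol. The blind forecast of 15.0 kcal/mol for the barrier came out 9.4 kcal/mol too high. Only one starting conformer and arrangement of the partners was followed.

B: And the energy of the whole step?

A: It comes with a -37.3 kcal/mol reaction energy, from one end of the path to the other, with the products together as one complex.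

B: What does the saddle point itself look like?

A: Some terms are needed: GFN2-xTB provided the Wiberg bond orders and the charges. The calculation gives a C1-O5 bond order of 0.36 at the transition state, a C1-Cl2 bond order of 0.92 and a C8-O5 bond order of 1.25.

B: Where is the charge?

A: The 4-fluorophenoxide has given up electron density at the saddle point, and the substrate has taken up electron density at the saddle point.

B: Give me the forming bond in ångström.

A: The optimised structures have C1-O5 of length 1.36 Å at the path's end and C1-O5 at 1.92 Å at the saddle point. The forecast of 1.87 Å for C1-O5 proved 0.05 Å too short.

B: And the breaking bond?

A: Here the geometries show a C1-Cl2 distance of 1.73 Å at the start of the path and C1-Cl2 at 1.77 Å at the saddle. The guess of 1.98 Å for C1-Cl2 ended up 0.21 Å too long. The potential was trained to match ωB97M-V/def2-TZVPD. A correction fitted to DFT on related steps lowered the energy of the saddle point by three tenths of a kcal/mol.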